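`CC(C)[C@@H:5](C(=O)N(C)C)[C:4](=O)[N:2]=[N+:1]=[N-:9]`

C5 carries a hydrogen, an isopropyl group and a dimethylamide group, and it is also bonded to C4. C4 is a carbonyl carbon, and it bears the azide chain through N2, with N1 in the middle and N9 at the end.

The step as drawn is `CC(C)[C@@H:5](C(=O)N(C)C)[C:4](=O)[N:2]=[N+:1]=[N-:9]>>CC(C)[C@@H:5](C(=O)N(C)C)[N:2]=[C:4]=O.[N:1]#[N:9]`.

The step drawn here, read from left to right, is a Curtius rearrangement.

Which bonds have to change? C5-N2 forms, while C5-C4 and N2-N1 break. C4-N2 rises to a double bond, N1-N9 rises to a triple bond, and N1 and N9 leave as dinitrogen.

How hard should this migration be, judging from the structures alone? The forecaster reasoned that the migration and the loss of dinitrogen would be coupled in one transition state. The forecaster judged that the branched isopropyl group would help the migration. It reasoned that the amide carbonyl would slow it slightly, and it expected the lone pair of the amide nitrogen to compensate. The forecaster expected these effects to cancel, and it expected a barrier in the usual range for alkyl acyl azides.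

How much energy should the step release? The forecaster reasoned that the release of dinitrogen and the formation of the isocyanate would govern the reaction energy. The forecaster thought that the gain of the new carbon-nitrogen bond would offset the loss of the old carbon-carbon bond. On electronic energy alone, the step should lie strongly downhill.

How high is the barrier in the calculation? What follows is electronic energy at ωB97M-V/def2-TZVP on geometries from B3LYP-D3(BJ)/def2-SVP in the gas phase wherever nothing else is named, with each barrier counted from the reactant at its lowest located minimum. The calculation gives a barrier of 29.8 kcal/mol in electronic energy above the reactant at its lowest located minimum at ωB97M-V/def2-TZVP//B3LYP-D3(BJ)/def2-SVP in the gas phase. On this height, the blind forecast of 28.0 kcal/mol for the barrier in electronic energy above the reactant at its lowest located minimum at ωB97M-V/def2-TZVP//B3LYP-D3(BJ)/def2-SVP in the gas phase lies 1.8 kcal/mol under the calculated value and counts as a hit.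

Does that figure stay put on the same geometries at other levels? The barrier in electronic energy above the reactant at its lowest located minimum in the gas phase, always with the saddle point and the minima on both sides as optimised at B3LYP-D3(BJ)/def2-SVP, comes to 37.6 kcal/mol at B3LYP-D3(BJ)/def2-SVP, 33.8 kcal/mol at B3LYP/6-31G(d), 34.5 kcal/mol at M06-2X/6-31G(d) and 29.8 kcal/mol at ωB97M-V/def2-TZVP. Two of those values can also be set against the first one. In electronic energy in the gas phase, the change from B3LYP-D3(BJ)/def2-SVP to B3LYP/6-31G(d)//B3LYP-D3(BJ)/def2-SVP lowers the barrier, counted from the reactant at its lowest located minimum, by 3.8 kcal/mol, and in electronic energy in the gas phase, the change from B3LYP-D3(BJ)/def2-SVP to M06-2X/6-31G(d)//B3LYP-D3(BJ)/def2-SVP lowers the barrier, counted from the reactant at its lowest located minimum, by 3.1 kcal/mol.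

What does a surrounding medium do to the barrier? Two models of one polar medium come first. Going from the gas phase to a conductor-like polarizable continuum model of acetonitrile at B3LYP-D3(BJ)/def2-SVP, in electronic energy, moves the barrier, counted from the reactant at its lowest located minimum, by 0.9 kcal/mol, which counts as about the same, and going from the gas phase to the SMD (solvation model based on density) continuum model of acetonitrile at B3LYP-D3(BJ)/def2-SVP, in electronic energy, moves the barrier, counted from the reactant at its lowest located minimum, by 0.8 kcal/mol, which counts as about the same. The same two models then stand for a second medium. Going from the gas phase to a conductor-like polarizable continuum model of toluene at B3LYP-D3(BJ)/def2-SVP, in electronic energy, moves the barrier, counted from the reactant at its lowest located minimum, by 0.5 kcal/mol, which counts as about the same, and going from the gas phase to the SMD (solvation model based on density) continuum model of toluene at B3LYP-D3(BJ)/def2-SVP, in electronic energy, moves the barrier, counted from the reactant at its lowest located minimum, by 0.3 kcal/mol, which counts as about the same.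

Where does the step lead? The path ends with a reaction energy of -55.9 kcal/mol in electronic energy between the minima at the two ends of the path at ωB97M-V/def2-TZVP//B3LYP-D3(BJ)/def2-SVP in the gas phase. The same two minima carry a reaction energy of -48.3 kcal/mol in electronic energy between the minima at the two ends of the path at B3LYP-D3(BJ)/def2-SVP in the gas phase. A third figure is a reaction energy of -55.2 kcal/mol in electronic energy between the separate, relaxed molecules of the two sides at ωB97M-V/def2-TZVP//B3LYP-D3(BJ)/def2-SVP in the gas phase. The blind forecast of -42.0 kcal/mol for the reaction energy in electronic energy between the separate, relaxed molecules of the two sides at ωB97M-V/def2-TZVP//B3LYP-D3(BJ)/def2-SVP in the gas phase lies 13.2 kcal/mol over the calculated value.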